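The bonds to be made and broken carry their labels in `N(=c1\c(=N\[C@@H](C)C(C)(C)C)c(c1O)O)/c1cc(cc2c1[n:2]ccc2)OC.C[CH2:3][Br:7]>>[n+:2]1([CH2:3]C)c2c(ccc1)cc(cc2/N=c1/c(=N/[C@@H](C)C(C)(C)C)c(O)c1O)OC.[Br-:7]`: N2-C3 forms and C3-Br7 breaks. The drawing shows an SN2 attack on an alkyl halide by a pyridine-type ring nitrogen. C3 is the methylene carbon of the bromoethane, bonded to Br7 on the left and to N2 on the right. In the substrate N2 is a neutral ring atom with no substituent; in the product it bears the ethyl group and a formal positive charge, and Br7 stands apart as bromide. The rest of the substrate, with its methoxy group and its four-membered carbon ring bearing two hydroxyl groups, is drawn alike on both sides.

How high is the saddle point between these two sides, in which kind of energy, and counted from where? For all that comes next, the measure is gas-phase electronic energy, from the separated molecules, save where noted. The neural network potential OrbMol v2 produced the structures and energies. The calculation shows a barrier of 12.3 kcal/mol, in electronic energy, above the separate molecules. The path was followed from one starting conformer.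

How far does this number move when free energy replaces bare electronic energy? In the treatment after Grimme, each vibration's entropy lies between that of a harmonic oscillator and that of a free rotor, and the softer the vibration, the closer to the rotor, while zero-point energy and enthalpy stay harmonic. In free energy the saddle point stands at a barrier of 27.5 kcal/mol, in free energy (Grimme's treatment of low modes, 1 atm and 298 K), above the separate molecules. Put as a shift, on the scale of free energy, the barrier from the separate molecules stands 15.2 kcal/mol higher than in electronic energy.

From where is the barrier counted? The two partners may be taken apart or as one bound unit, and each choice gives a zero of its own. For the bound unit the calculation puts a barrier of 25.2 kcal/mol, in electronic energy, above the complex of the two partners. Set beside the first figure, the electronic barrier is 12.9 kcal/mol higher from the complex of both partners than from the separate molecules. In free energy the saddle point carries a barrier of 26.0 kcal/mol, in free energy, above the partners' complex. The potential was built to copy ωB97M-V/def2-TZVPD.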